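`CC(C)(C)[N+:3](=[CH2:5])[O-:9].CO[C:7]#[CH:1]>>CO[C:7]1=[CH:1][CH2:5][N:3](C(C)(C)C)[O:9]1`

`CC(C)(C)[N+:3](=[CH2:5])[O-:9].C[C:7]#[CH:1]>>CC(C)(C)[N:3]1[CH2:5][CH:1]=[C:7](C)[O:9]1`

As drawn, from left to right, either reaction is a 1,3-dipolar cycloaddition of a nitrone to an alkyne.

One group is all that changes between the two drawings: the methoxy member has a methoxy group on C7 of its alkyne, and the methyl member has a methyl group on C7. The other partner is the same nitrone in both. Its carbon C5 is a methylene end, double-bonded to the positively charged N3, which also holds the negatively charged O9 and a tert-butyl group. The alkyne in each member is terminal: C1 bears a hydrogen and is joined to C7 by the triple bond. In both reactions C5-C1 forms and O9-C7 forms, tying the two ends of the nitrone to the two alkyne carbons. C5-N3 drops to a single bond, and C1-C7 drops to a double bond. The changed group sits directly on a reacting atom, C7, which gains the new bond to O9. Each product is a ring of five atoms, running O9, N3, C5, C1, C7, with N3 and O9 uncharged, the tert-butyl group still on N3 and the ring double bond between C1 and C7. C7 keeps its group in the ring.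

All barriers here are electronic energies from one level, B3LYP-D3(BJ)/def2-SVP; no lower barrier is named where the two lie within 1.0 kcal/mol; no structure is optimised anew in the solvent model: the geometries are the gas-phase ones; for either member a barrier is the height above the separated molecules.

In the gas phase the barrier is 5.7 kcal/mol for the methoxy member and 8.5 kcal/mol for the methyl member; the methoxy member's is the lower by 2.8 kcal/mol.

In a conductor-like polarizable continuum model of acetonitrile the calculation gives 10.1 kcal/mol for the methoxy member and 12.3 kcal/mol for the methyl member; the gap is 2.2 kcal/mol, and the lower barrier is the methoxy member's.

The barriers move by +4.4 kcal/mol for the methoxy member and by +3.8 kcal/mol for the methyl member between the gas phase and the conductor-like model of acetonitrile; with its sign, as the methyl member's barrier less the methoxy member's, the gap reads +2.8 kcal/mol and then +2.2 kcal/mol: a move of 0.6 kcal/mol.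

Across 266 counted pairs of 274 reactions in this class, barriers move by 4.0 kcal/mol in the median, gaps by 0.4 kcal/mol, each taken without its sign; in eight of ten pairs the gap moves by 0.8 kcal/mol at most; the order that is called in the gas phase, in 183 pairs, stands in the conductor-like model of acetonitrile in 162, is turned round in 1 and is too close to call in 20; this pair is one of those counted.

Should a further pair of this class come up, take the gap in the gas phase as the estimate of the gap in the conductor-like model of acetonitrile, usually to within 0.8 kcal/mol; a barrier by itself moves by 4.0 kcal/mol in the median, at least twice as far as a gap (0.4 kcal/mol); how true the continuum model is lies outside these numbers.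

With 0.6 kcal/mol, the move of this pair's gap lies within the allowance of 0.8 kcal/mol; the pair's order holds: the methoxy member has the lower barrier in the gas phase and in the conductor-like model of acetonitrile.

How often such an estimate holds was counted on some computed cases of the class; for further cases it may hold less often.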